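Two new bonds have to be made in `[CH:5]#[N+:1][O-:9].O=C1C=CC(=O)[CH:8]=[C:4]1Cl>>O=C1C=CC(=O)[C@@H:8]2[O:9][N:1]=[CH:5][C@:4]12Cl`: C5-C4 and O9-C8. No bond is drawn as breaking outright. C5-N1 drops from a triple to a double bond, and C4-C8 drops to a single bond. C5 is the carbon end of the small molecule and O9 its oxygen end, with N1 between them. In the other molecule C4 carries the chlorine and C8 a hydrogen, and the two stand side by side in a six-membered ring with two carbonyl groups.

The step drawn here, read from left to right, is a 1,3-dipolar cycloaddition of a nitrile oxide to an alkene.

Where was the saddle point of this step found? Its geometry and those of the minima on both sides were optimised at B3LYP-D3(BJ)/def2-SVP in the gas phase. At the saddle point the reacting atoms C5, C4, C8, O9 and N1 form a ring of five atoms. Every other level in this account is a single point on those geometries.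

Two questions are open. What does going to each other level do to the barrier? And how high is the barrier at each of them? Energies are given in electronic energy at B3LYP-D3(BJ)/def2-SVP in the gas phase and a barrier is counted from the separated molecules, unless something else is named.

Take the shifts one level at a time. Start with the level that has the same basis set and the same name, minus the dispersion term. From B3LYP-D3(BJ)/def2-SVP to B3LYP/def2-SVP//B3LYP-D3(BJ)/def2-SVP the barrier, counted from the separated molecules, rises by 7.2 kcal/mol; both barriers are in electronic energy in the gas phase. Now the basis set is another one, with the dispersion term kept. From B3LYP-D3(BJ)/def2-SVP to B3LYP-D3(BJ)/6-31G(d)//B3LYP-D3(BJ)/def2-SVP the barrier, counted from the separated molecules, falls by 2.0 kcal/mol; both barriers are in electronic energy in the gas phase. Third comes a level with that same other basis set and a different functional. From B3LYP-D3(BJ)/def2-SVP to M06-2X/6-31G(d)//B3LYP-D3(BJ)/def2-SVP the barrier, counted from the separated molecules, rises by 3.0 kcal/mol; both barriers are in electronic energy in the gas phase. Two levels remain; they share a third basis set and differ in functional. From B3LYP-D3(BJ)/def2-SVP to ωB97M-V/def2-TZVP//B3LYP-D3(BJ)/def2-SVP the barrier, counted from the separated molecules, rises by 4.2 kcal/mol; both barriers are in electronic energy in the gas phase. The last of the pair stands on its own line. From B3LYP-D3(BJ)/def2-SVP to ωB97X-D/def2-TZVP//B3LYP-D3(BJ)/def2-SVP the barrier, counted from the separated molecules, rises by 7.0 kcal/mol; both barriers are in electronic energy in the gas phase.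

That settles the shifts, and the barriers themselves come in the same order of levels. The reference for the step is a 10.3 kcal/mol barrier at B3LYP-D3(BJ)/def2-SVP in the gas phase, in electronic energy, above the separated molecules. The second level in the order carries a 17.5 kcal/mol barrier at B3LYP/def2-SVP//B3LYP-D3(BJ)/def2-SVP in the gas phase, in electronic energy, above the separated molecules. The next entry in the order is an 8.3 kcal/mol barrier at B3LYP-D3(BJ)/6-31G(d)//B3LYP-D3(BJ)/def2-SVP in the gas phase, in electronic energy, above the separated molecules. Then comes a 13.3 kcal/mol barrier at M06-2X/6-31G(d)//B3LYP-D3(BJ)/def2-SVP in the gas phase, in electronic energy, above the separated molecules. The last pair opens with a 14.5 kcal/mol barrier at ωB97M-V/def2-TZVP//B3LYP-D3(BJ)/def2-SVP in the gas phase, in electronic energy, above the separated molecules. It closes with a 17.3 kcal/mol barrier at ωB97X-D/def2-TZVP//B3LYP-D3(BJ)/def2-SVP in the gas phase, in electronic energy, above the separated molecules.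

What energy separates the two sides of the drawn step? The levels keep their order here as well. The reference is a reaction energy of -29.8 kcal/mol at B3LYP-D3(BJ)/def2-SVP in the gas phase, in electronic energy, between the separate, relaxed molecules of the two sides. Next stands a reaction energy of -23.6 kcal/mol at B3LYP/def2-SVP//B3LYP-D3(BJ)/def2-SVP in the gas phase, in electronic energy, between the separate, relaxed molecules of the two sides. The calculation continues with a reaction energy of -34.4 kcal/mol at B3LYP-D3(BJ)/6-31G(d)//B3LYP-D3(BJ)/def2-SVP in the gas phase, in electronic energy, between the separate, relaxed molecules of the two sides. After that comes a reaction energy of -39.7 kcal/mol at M06-2X/6-31G(d)//B3LYP-D3(BJ)/def2-SVP in the gas phase, in electronic energy, between the separate, relaxed molecules of the two sides. The last pair begins with a reaction energy of -36.6 kcal/mol at ωB97M-V/def2-TZVP//B3LYP-D3(BJ)/def2-SVP in the gas phase, in electronic energy, between the separate, relaxed molecules of the two sides. The list ends on a reaction energy of -31.7 kcal/mol at ωB97X-D/def2-TZVP//B3LYP-D3(BJ)/def2-SVP in the gas phase, in electronic energy, between the separate, relaxed molecules of the two sides.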